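The starting molecule is an amidine whose central carbon carries an amino group, an imine nitrogen with one hydrogen, and a carbon bearing a methyl group and a cyano group. In the product the cyano group sits on nitrogen, next to a carbon-carbon double bond: `[H]/[N:7]=[C:2](\N)[CH:8](C)[C:6]#N>>C/[CH:8]=[C:2](/N)[NH:7][C:6]#N`. N7-C6 forms and C8-C6 breaks, and the reacting atoms make a ring of four atoms at the transition state.

Bond by bond, the Wiberg order (IAO basis, at B3LYP-D3(BJ)/def2-SVP) at the reactant end of the path, then at the transition state, then at the product end: N7-C6 0.01, 0.91, 1.19; C8-C6 1.03, 0.49, 0.01; C8-C2 0.94, 1.12, 1.74; C2-N7 1.81, 1.35, 1.01.

C6 is the carbon of the cyano group, held by the methyl-bearing carbon on one side of the drawing and by the former imine nitrogen on the other. For these two bonds to C6, the calculation finds that of the bonds that form or break, N7-C6, which forms, has come furthest at the transition state, 76% of its change in bond order, and C8-C6, which breaks, least, 52%.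

Again reactant end, transition state, product end of the path: the labelled atoms' IAO charges, at B3LYP-D3(BJ)/def2-SVP, in e: C6 0.14, 0.15, 0.20; C8 -0.14, -0.28, -0.23; C2 0.27, 0.30, 0.20; N7 -0.50, -0.28, -0.32.

C8 is the carbon that carries the methyl group and a hydrogen, and it ends as one end of the alkene. In the computed charges, the largest shift toward negative charge among the labelled atoms on the way to the transition state is C8's: 0.14 e. N7 is the imine nitrogen of the amidine, bonded to C2 and to one hydrogen, and in the product it holds the cyano group. By the same count, among the labelled atoms N7 has become more positive by 0.22 e on the way to the transition state, more than any other. By the transition state the larger part of the shift in charge on the labelled atoms has taken place. Reactant end of the path, transition state, product end: in that order, the sum of the Wiberg orders of the changing bonds that end at one atom: C8 (C8-C6 and C8-C2): 1.97, 1.61, 1.75, the transition state's the lowest of the three; N7 (N7-C6 and C2-N7): 1.82, 2.26, 2.20, the transition state's neither the lowest nor the highest of the three by as much as 0.10.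

For this walk of the cyano group from carbon to nitrogen across the amidine carbon, the calculation gives a barrier in electronic energy above the minimum at the reactant end of the path at ωB97M-V/def2-TZVP//B3LYP-D3(BJ)/def2-SVP in the gas phase that comes to 65.0 kcal/mol.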